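`FC(F)(F)/[C:9]([CH:8]=[CH2:5])=[CH:7]\CCC/[CH:2]=[CH:6]/Cl`

Read the drawing first. A trifluoromethyl group sits on C9, and C9 is bonded to both C8 and C7. C8 carries a double bond to the methylene end C5, and C7 carries a double bond to C9. A chlorine sits on C6, which is double-bonded to C2. Three methylene groups link C2 to C7. The step as drawn is `FC(F)(F)/[C:9]([CH:8]=[CH2:5])=[CH:7]\CCC/[CH:2]=[CH:6]/Cl>>FC(F)(F)[C:9]1=[CH:8][CH2:5][C@H:6](Cl)[C@H:2]2CCC[C@@H:7]12`.

As drawn, from left to right, this step is an intramolecular Diels-Alder reaction.

Two bonds form: C5-C6 and C7-C2. C8-C9 rises to a double bond, and C5-C8, C7-C9 and C2-C6 drop to single bonds. The drawn product has a six-membered ring fused to a five-membered ring, with the trifluoromethyl group and the chlorine both on the six-membered ring.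

The forecaster reasoned that the trifluoromethyl group on C9 and the chlorine on C6 would give no strong pairing to help the reaction, and it guessed a figure for the barrier from that. The forecaster reasoned that the tether would hold C7 and C2 close and that C5 and C6 would have to swing around to meet. C7-C2 should therefore change before C5-C6, and the chlorine on C6 should widen that gap. The forecaster expected one concerted event with no intermediate. The transition state was expected to be central.

Now to the calculation: unless something else is named, barriers are counted from the minimum at the reactant end of the path and given in electronic energy, in the gas phase, at B3LYP-D3(BJ)/def2-SVP. Likewise, bond orders are Wiberg bond orders in the IAO basis. Look at C5-C6 and C7-C2 on the climb: once 23% of the stretch of the path in which the bonds change lies behind, the electronic energy at B3LYP-D3(BJ)/def2-SVP in the gas phase has come to 17.9 kcal/mol above the minimum at the reactant end of the path; C5-C6 measures 2.51 Å (bond order 0.13), C7-C2 measures 2.46 Å (0.13).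

How many stages does the path run in? The blind forecast that the path would run in one stage holds: the path runs in one stage.

Where does the transition state lie? The transition state comes at 45% of the stretch of the path in which the bonds change. For the height of that saddle, the calculation gives a barrier that comes to 26.7 kcal/mol above the minimum at the reactant end of the path, in electronic energy at ωB97M-V/def2-TZVP//B3LYP-D3(BJ)/def2-SVP in the gas phase. Beside it stands a barrier that comes to 22.3 kcal/mol above the minimum at the reactant end of the path, in electronic energy at B3LYP-D3(BJ)/def2-SVP in the gas phase. The blind forecast of 27.0 kcal/mol for the barrier in electronic energy above the minimum at the reactant end of the path at B3LYP-D3(BJ)/def2-SVP in the gas phase was 4.7 kcal/mol too high.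

Next, the two forming bonds at that saddle: the blind forecast that the transition state would be central does not hold: early or late is judged here by the bond orders: on average the two forming bonds have come 34% of their way at the transition state (early under 40%, late over 60%), which makes it early; the place on the way, in per cent of the stretch, is a second measure.

Do C5-C6 and C7-C2 change together or one after the other? The blind forecast that C7-C2 would change before C5-C6 along the path does not hold: along the path C5-C6 and C7-C2 change together. C5-C6 reaches half of its change at 54% of the stretch of the path in which the bonds change; C7-C2 reaches half of its change at 55% of that stretch.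

The same two bonds, C5-C6 and C7-C2, come up once more: once 98% of the stretch of the path in which the bonds change lies behind, the electronic energy at B3LYP-D3(BJ)/def2-SVP in the gas phase has come to 21.2 kcal/mol below the minimum at the reactant end of the path; C5-C6 measures 1.66 Å (bond order 0.95), C7-C2 measures 1.74 Å (0.90).

The path goes on beyond the point at 98% of that stretch: the energy there is still 14.0 kcal/mol above the minimum at the product end of the path. The step has a -35.2 kcal/mol reaction energy between the minima at the two ends of the path, in electronic energy at B3LYP-D3(BJ)/def2-SVP in the gas phase.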